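Take nothing on trust, least of all a drawing; begin with which atoms carry what. The six-membered ring of `O=c1o[cH:8][c:3](C(F)(F)F)[cH:6][cH:4]1` holds the ring oxygen and a carbonyl carbon side by side. C8 carries a hydrogen and is bonded to that ring oxygen. C4 carries a hydrogen and is bonded to the carbonyl carbon. The trifluoromethyl group stands on C3, next to C8, and C6, with its hydrogen, lies between C3 and C4. In `O=[N+]([O-])c1ccc([C:1]#[CH:5])cc1`, C1 carries the nitrophenyl ring and C5, the other alkyne carbon, carries a hydrogen. The step as drawn is `O=c1o[cH:8][c:3](C(F)(F)F)[cH:6][cH:4]1.O=[N+]([O-])c1ccc([C:1]#[CH:5])cc1>>O=C1O[C@H:8]2[C:3](C(F)(F)F)=[CH:6][C@@H:4]1[C:1](c1ccc([N+](=O)[O-])cc1)=[CH:5]2`. As drawn, from left to right, this step is a Diels-Alder reaction of a 2-pyrone with an alkyne.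

Two bonds form: C4-C1 joins the carbon beside the carbonyl to the alkyne carbon with the nitrophenyl ring, and C8-C5 joins the carbon beside the ring oxygen to the alkyne carbon with the hydrogen. In the drawn product, C3-C8 and C4-C6 are single bonds, C6-C3 is a double bond, and C1-C5, a triple bond in the alkyne, is a double bond. C8 and C4 end up joined by three bridges: one through the ring oxygen and the carbonyl carbon, one through C3 and C6, one through C5 and C1.

The drawing is silent on the timing of these changes; that is for the calculation to settle. The level is B3LYP-D3(BJ)/def2-SVP in the gas phase and the energies are given in electronic energy, unless something else is named; a barrier is counted from the complex of the two partners. Here, by bond order is meant the Wiberg bond order in the IAO basis.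

How far apart do C4 and C1 stand, and C8 and C5, close to the start of the stretch? 1% into the stretch of the path in which the bonds change, the electronic energy at B3LYP-D3(BJ)/def2-SVP in the gas phase stands at 15.0 kcal/mol above the complex of the two partners; C4-C1 is 2.90 Å long (bond order 0.03), C8-C5 is 2.45 Å long (0.08). Where, then, does the transition state lie? The transition state lies at 30% of the stretch of the path in which the bonds change. How high does it stand? The calculation gives a barrier of 26.5 kcal/mol in electronic energy above the complex of the two partners at B3LYP-D3(BJ)/def2-SVP in the gas phase. Right beside it stands a barrier of 30.8 kcal/mol in electronic energy above the complex of the two partners at ωB97M-V/def2-TZVP//B3LYP-D3(BJ)/def2-SVP in the gas phase.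

Which bond has come further there, C4-C1 or C8-C5? At the transition state, C4-C1 is less advanced than C8-C5. And how far have the bond changes as a whole come? Judged by how far the bond changes have come at the transition state, 33% on average (under 40% early, over 60% late), the transition state is early; the per cent of the stretch says where it lies on the way, which is another measure. Do C4-C1 and C8-C5 change together or one after the other? Along the path C8-C5 changes before C4-C1. At what point is each of them half changed? C8-C5 is half changed at 31% of the stretch of the path in which the bonds change, and C4-C1 is half changed at 63% of that stretch.

How long are C4-C1 and C8-C5 at the far end of the stretch? 99% into the stretch of the path in which the bonds change, the electronic energy at B3LYP-D3(BJ)/def2-SVP in the gas phase stands at 12.2 kcal/mol below the complex of the two partners; C4-C1 is 1.64 Å long (bond order 0.88), C8-C5 is 1.53 Å long (0.97). At 99% of that stretch the path is not yet at its end: the energy there lies 15.3 kcal/mol above the minimum at the product end of the path. The whole step carries a reaction energy of -27.5 kcal/mol in electronic energy between the minima at the two ends of the path at B3LYP-D3(BJ)/def2-SVP in the gas phase.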